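`CC[C:4](C)=[N+:6]=[N-:8].CC(=O)OC[C:1]#[C:7]C>>CC[C@:4]1(C)[N:6]=[N:8][C:1](COC(C)=O)=[C:7]1C`

`CC[C:4](C)=[N+:6]=[N-:8].C[C:7]#[C:1]c1cccnc1>>CC[C@@:4]1(C)[N:6]=[N:8][C:1](c2cccnc2)=[C:7]1C`

As drawn, from left to right, either reaction is a 1,3-dipolar cycloaddition of a diazo compound to an alkyne.

Both the acetoxymethyl member and the 3-pyridyl member start from the same diazo compound, `CC[C:4](C)=[N+:6]=[N-:8]`. Its carbon C4 carries an ethyl and a methyl group and is bonded to the central nitrogen N6, which is bonded to the terminal nitrogen N8. The partner in each member is an internal alkyne with the triple bond C7-C1, and C7 carries a methyl group in both. Two bonds form in each reaction: C4-C7 joins the diazo carbon to the methyl-bearing alkyne carbon, and N8-C1 joins the terminal nitrogen to the other alkyne carbon. No bond breaks. C4-N6 drops to a single bond, and C7-C1, triple in the alkyne, is a double bond in the product. The one group that is changed sits on C1, an atom that gains a bond. In the acetoxymethyl member, a methylene carbon is attached to C1 and carries the oxygen of an acetate ester. In the 3-pyridyl member, a pyridine ring is bonded directly to C1 through a ring carbon, with one further ring carbon between that atom and the ring nitrogen. Each product is a five-membered ring of C4, N6, N8, C1 and C7, with N6 and N8 joined by a double bond. C4 is the one saturated ring atom and keeps its ethyl and methyl groups, and C1 keeps the changed group.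

A barrier means, for both members, the height above the separated molecules; gaps of 1.0 kcal/mol or less are left uncalled; the barriers are given in electronic energy, in the gas phase; the energies at both levels rest on the geometries optimised at B3LYP-D3(BJ)/def2-SVP. At B3LYP-D3(BJ)/def2-SVP the calculation gives 8.1 kcal/mol for the acetoxymethyl member and 10.4 kcal/mol for the 3-pyridyl member; the acetoxymethyl member's is the lower by 2.3 kcal/mol. At ωB97M-V/def2-TZVP one finds a barrier of 11.2 kcal/mol for the acetoxymethyl member and of 13.4 kcal/mol for the 3-pyridyl member; the gap is 2.2 kcal/mol, and the lower barrier is the acetoxymethyl member's. The barriers move by +3.1 kcal/mol for the acetoxymethyl member and by +3.0 kcal/mol for the 3-pyridyl member between B3LYP-D3(BJ)/def2-SVP and ωB97M-V/def2-TZVP; with its sign, as the 3-pyridyl member's barrier less the acetoxymethyl member's, the gap reads +2.3 kcal/mol and then +2.2 kcal/mol: a move of 0.1 kcal/mol. Across 560 counted pairs of 484 reactions in this class, the median size of a barrier's move is 3.5 kcal/mol, that of a gap's move 0.4 kcal/mol; 1.0 kcal/mol or less is the move of eight gaps in ten; of the 403 pairs whose gap is called at B3LYP-D3(BJ)/def2-SVP, the order at ωB97M-V/def2-TZVP is the same in 370, the reverse in 6 and too close to call in 27; this pair is one of those counted. As for a further pair of this class, take the gap at B3LYP-D3(BJ)/def2-SVP as the estimate of the gap at ωB97M-V/def2-TZVP, usually to within 1.0 kcal/mol; a single barrier is another matter: its median move, 3.5 kcal/mol, is at least twice the gap's, 0.4 kcal/mol; these numbers are on the change of level alone, not on how true either level is. The gap of this pair moves by 0.1 kcal/mol, which lies within the 1.0 kcal/mol that covers eight cases of ten; the pair's order holds: the acetoxymethyl member has the lower barrier at B3LYP-D3(BJ)/def2-SVP and at ωB97M-V/def2-TZVP.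

How often such an estimate holds was counted on some computed cases of the class; for further cases it may hold less often.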